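Drawn out, in this order: `N/C(C[N:12]=[CH2:6])=N\O.[OH2:5]>>N/C(C[N:12]([OH:5])[CH3:6])=N\O` is the first reaction, and `[H]/N=[CH:3]\[C:4]#C.C[C:8](N)=[O:10]>>[H]/N=[CH:3]\[O:10][C@:8](C)(N)[C:4]#C` is the second reaction.

Start with the first reaction and read its left side slowly. What goes in is `N/C(C[N:12]=[CH2:6])=N\O` and water, `[OH2:5]`. Take the organic partner from the left: a central carbon carries an amino group and a double bond to a nitrogen, and that nitrogen bears a hydroxyl group. That end is an amidoxime. The same central carbon is joined to a methylene group, and the methylene group leads on to N12. N12 has a double bond to C6, and C6 is a methylene end, which makes this end of the molecule an imine. Water brings O5 and H5.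

Now the right side, `N/C(C[N:12]([OH:5])[CH3:6])=N\O`. O5 is bonded to N12 and is a hydroxyl group there. The former H5 is bonded to C6, and C6 is now a methyl group. Bond by bond, all in the same step: C6-H5 forms, N12-O5 forms, O5-H5 breaks, and C6-N12 drops to a single bond. That is two bonds formed and one broken, plus the one bond that changes order. N12 ends with three single bonds: to the methylene group of the chain, to C6 and to O5. The amidoxime end reads the same on both sides of the arrow, and its oxygen is a different atom from O5. What is new at the end is a methyl group on nitrogen and a second hydroxyl group on a nitrogen. At the transition state the reacting atoms form a ring of four atoms, running C6, H5, O5, N12 and round to C6.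

The level is ωB97M-V/def2-TZVP on geometries from B3LYP-D3(BJ)/def2-SVP in the gas phase throughout; each barrier is counted from the separated molecules. A frequency calculation at B3LYP-D3(BJ)/def2-SVP gives the zero-point and thermal terms; the temperature is 298.15 K. The barrier of the first reaction, kind by kind, in kcal/mol: 78.0 (electronic energy), 77.0 (with zero-point energy), 75.5 (enthalpy), 87.3 (free energy, harmonic, 1 atm), 85.3 (free energy, low modes after Grimme, 1 M).

The second reaction has a different cast. One thing going in is `[H]/N=[CH:3]\[C:4]#C`. Its C3 bears one hydrogen, a double bond to a nitrogen that carries a hydrogen of its own, and C4, the inner carbon of an ethynyl group. The other is acetamide, `C[C:8](N)=[O:10]`, where C8 bears a methyl group, an amino group and a double bond to O10.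

The right side is `[H]/N=[CH:3]\[O:10][C@:8](C)(N)[C:4]#C`. Bond by bond, in the same step: C8-C4 forms, O10-C3 forms, C3-C4 breaks, and C8-O10 drops to a single bond. The ethynyl group has moved from C3 to C8, and O10 now bridges C3 and C8. C3 keeps its hydrogen and its double bond to nitrogen. C8 now holds four different groups, namely methyl, amino, ethynyl and the oxygen O10, and the drawing gives that centre a defined configuration. The amide group of the starting molecule is gone. Here too the reacting atoms form a ring of four atoms at the transition state, running C3, C4, C8, O10 and round to C3. Every bond that changes in this drawing joins carbon to carbon or carbon to oxygen.

For the second reaction, in kcal/mol: 74.1 in electronic energy, 73.9 with zero-point energy, 73.4 as an enthalpy, 86.6 as a free energy (harmonic, 1 atm), 84.5 as a free energy (low modes after Grimme, 1 M).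

Moving the standard state from 1 atm to 1 M lowers both free-energy barriers by 1.9 kcal/mol at 298.15 K (RT ln 24.46): in each reaction two molecules become one saddle point. The low modes' treatment after Grimme moves the first reaction's barrier by -0.1 and the second's by -0.2 kcal/mol in the last step, apart from the standard state.

Back to the drawings. In each of them a single bond of one partner is cut, and its two ends add across a double bond of the other partner. The first drawing adds a hydrogen and a hydroxyl group across a carbon-nitrogen double bond. The second adds an ethynyl group and the imine carbon across a carbon-oxygen double bond. The carbon of the opening double bond carries two hydrogens in the first drawing, and a methyl group and an amino group in the second.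

Side by side, one or more of the bonds that form or break in the first reaction end at a hydrogen atom, in the second reaction none does; both start from two molecules and end as one; the two are paired because their electronic barriers lie within 5.0 kcal/mol, their heavy atoms within three, they share no molecule and are not of one class. The first reaction's barrier is the higher by 3.9 kcal/mol in electronic energy; in free energy (low modes after Grimme, 1 M) no more than 1.0 kcal/mol lies between the two. Zero-point energy gives -0.8, the step to enthalpy -1.0, the step to free energy -1.4 and the last step +0.1 kcal/mol to the first reaction's barrier less the second's: in sum -3.1 kcal/mol, from +3.9 kcal/mol in electronic energy to +0.8 kcal/mol in free energy (low modes after Grimme, 1 M); a plus raises the first reaction's barrier against the second's. No other step moves the gap as far as the step to free energy does; that step leads in 42 of every 100 pairs of this kind (a hydrogen at the changing bonds in one reaction alone; both from two molecules to one) chosen as this one is, computed alike, in which one step leads at all. Going from enthalpy to free energy (harmonic, 1 atm) moves the second reaction's barrier by +13.2 and the first reaction's by +11.8 kcal/mol: the second reaction's step is the higher by 1.4 kcal/mol. The first reaction's step from enthalpy to free energy (harmonic, 1 atm), +11.8 kcal/mol, by its parts: +10.2 from translation, +2.8 from rotation, -1.2 kcal/mol from vibrations. The second reaction's step from enthalpy to free energy (harmonic, 1 atm), +13.2 kcal/mol, by its parts: +10.7 from translation, +5.6 from rotation, -3.1 kcal/mol from vibrations. The gap between the two steps comes from the motion of whole molecules (translation and rotation), 3.3 kcal/mol; 1.9 kcal/mol of it is taken back by the vibrations; the larger of the two differences comes from the motion of whole molecules in 82 of 100 pairs of this kind in which this step leads. The zero-point step is the lower where a hydrogen is among the atoms whose bonds form or break, as in 67 of 100 pairs of this kind; here every pair of the kind is counted, whichever step leads, and only the two zero-point steps are compared.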